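`C=C[C:3]#[N+:7][O-:8].COC(=O)[C:1](C(F)F)=[O:5]`

Two bonds have to be made on this board, C3-O5 and O8-C1, and none is drawn as breaking. Let us write the reaction with its labels: `C=C[C:3]#[N+:7][O-:8].COC(=O)[C:1](C(F)F)=[O:5]>>C=C[C:3]1=[N:7][O:8][C@@:1](C(=O)OC)(C(F)F)[O:5]1`.

In the molecule on the left of the first plus sign, C3 carries a vinyl group and a triple bond to N7, N7 carries the formal positive charge, and O8 on N7 carries the formal negative charge. In the other molecule, C1 bears an ester group and a difluoromethyl group and is double-bonded to O5. C3 takes on O5 as a new neighbour and O8 takes on C1: each end of the chain C3, N7, O8 meets one end of the O5-C1 bond. On the right of the arrow, C3 is joined to N7 and O5, and O8 to N7 and C1, so a ring of five atoms closes: C3, N7, O8, C1, O5. O5-C1 drops to a single bond. C3-N7 goes from triple to double as drawn, and the formal charges on N7 and O8 are gone. N7-O8 is drawn single on both sides. C1 then bears O5, O8, the ester group and the difluoromethyl group.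

The step drawn here, read from left to right, is a 1,3-dipolar cycloaddition of a nitrile oxide to a carbonyl group.

The drawing leaves the path itself open. How high is the climb, how far have the forming bonds come at its top, and what does the step yield in energy overall? Two conventions hold for the rest of this board. By bond order is meant the Wiberg bond order in the IAO basis. Unless something else is named, barriers are counted from the complex of the two partners and given in electronic energy, in the gas phase, at B3LYP-D3(BJ)/def2-SVP.

Our eyes go to C3-O5 and O8-C1, and in the calculation at 1% of the stretch of the path in which the bonds change, the electronic energy at B3LYP-D3(BJ)/def2-SVP in the gas phase is 4.8 kcal/mol above the complex of the two partners, with C3-O5 at 2.44 Å (bond order 0.04), O8-C1 at 2.40 Å (0.09).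

Where on the path does the transition state lie? The transition state lies at 42% of the stretch of the path in which the bonds change.

And how high does it stand? The calculation gives a 12.2 kcal/mol barrier at B3LYP-D3(BJ)/def2-SVP in the gas phase, in electronic energy, above the complex of the two partners. Next to it stands a 12.4 kcal/mol barrier at ωB97M-V/def2-TZVP//B3LYP-D3(BJ)/def2-SVP in the gas phase, in electronic energy, above the complex of the two partners.

How far have the two forming bonds come at that saddle point? At the transition state the two forming bonds stand, on average, at 30% of their change in bond order; under 40% counts as early and over 60% as late, so it is early; the per cent of the stretch measures something else, the place on the way. The path has a single stage.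

We return to C3-O5 and O8-C1, and in the computed path at 49% of the stretch of the path in which the bonds change, the electronic energy at B3LYP-D3(BJ)/def2-SVP in the gas phase is 11.8 kcal/mol above the complex of the two partners, with C3-O5 at 1.89 Å (bond order 0.40), O8-C1 at 2.04 Å (0.36). The point at 49% of that stretch is not the path's end: its energy stands 38.4 kcal/mol above the minimum at the product end of the path. The step carries a -26.6 kcal/mol reaction energy at B3LYP-D3(BJ)/def2-SVP in the gas phase, in electronic energy, between the minima at the two ends of the path. For steps of this kind the more reliable ωB97M-V/def2-TZVP puts the reaction energy about 10 kcal/mol lower than B3LYP-D3(BJ)/def2-SVP does, which would make it about -37 kcal/mol for this step.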